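`C=CC[N+:7](=[CH2:6])[O-:8].NC(=O)[CH:2]=[CH2:3]>>C=CC[N:7]1[CH2:6][C@H:2](C(N)=O)[CH2:3][O:8]1`

`CC[N+:7](=[CH2:6])[O-:8].NC(=O)[CH:2]=[CH2:3]>>CC[N:7]1[CH2:6][C@@H:2](C(N)=O)[CH2:3][O:8]1`

Read from left to right, both reactions drawn here are of one class: each is a 1,3-dipolar cycloaddition of a nitrone to an alkene.

What stays the same in both is the alkene and the working core of the nitrone. The alkene carries a carbamoyl group on C2, and C3 is a bare methylene end. In the nitrone, C6 is a methylene end double-bonded to N7, and N7 is also bonded to O8, with a positive formal charge on N7 and a negative one on O8. In both the allyl member and the ethyl member, two bonds form: C6-C2 and O8-C3. No bond breaks outright as drawn. C6-N7 drops to a single bond, C2-C3 drops to a single bond, and the formal charges are gone from the product.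

One group differs, the one on N7. The allyl member has a three-carbon chain there, ending in its own carbon-carbon double bond, which takes no part in the reaction as drawn. The ethyl member has a saturated two-carbon chain. Either group sits on the middle atom of the nitrone: N7 gains no new bond, and it stands next to C6 and O8, which each gain one. N7, C6, C2, C3 and O8 close into a five-membered ring, so each product is an isoxazolidine with the carbamoyl group on C2, carrying allyl on N7 in one case and ethyl on N7 in the other.

A gap is called only where it is larger than 1.0 kcal/mol; no structure is optimised anew for either level: the geometries are those of B3LYP-D3(BJ)/def2-SVP; the zero of both barriers is the separated molecules; every barrier below is an electronic energy in the gas phase.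

At M06-2X/def2-TZVP, the allyl member has a barrier of 4.6 kcal/mol and the ethyl member one of 5.9 kcal/mol; the gap is 1.3 kcal/mol, and the lower barrier is the allyl member's.

The allyl member comes to a barrier of 4.5 kcal/mol at ωB97M-V/def2-TZVP, the ethyl member to one of 6.1 kcal/mol; between the two lies a gap of 1.6 kcal/mol, the allyl member being the lower.

Going from M06-2X/def2-TZVP to ωB97M-V/def2-TZVP, the barrier of the allyl member moves by -0.1 kcal/mol, that of the ethyl member by +0.2 kcal/mol; the gap between the two, counted as the ethyl member's barrier less the allyl member's, changes from +1.3 kcal/mol to +1.6 kcal/mol, by 0.3 kcal/mol.

Taking the counted pairs of the class together, 268 pairs of 330 reactions, the sizes of the moves have these medians: 0.7 kcal/mol for a barrier, 0.2 kcal/mol for a gap; for eight of ten gaps the move is 0.5 kcal/mol or less; 170 of the pairs have a gap that is called at M06-2X/def2-TZVP: at ωB97M-V/def2-TZVP the order is kept in 159 of these, turned round in none and too close to call in 11; this pair is among those counted.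

When a further pair of the class is taken up, the gap at ωB97M-V/def2-TZVP is estimated as the gap at M06-2X/def2-TZVP, plus or minus 0.5 kcal/mol in eight cases of ten; the barriers themselves move at least twice as far: 0.7 kcal/mol in the median against 0.2 kcal/mol; none of these numbers says how accurate either level is.

Worked on this pair: a move of 0.3 kcal/mol, within the allowance of 0.5 kcal/mol; the order of the two holds, with the allyl member the lower at M06-2X/def2-TZVP as at ωB97M-V/def2-TZVP.

How often such an estimate holds was counted on some computed cases of the class; for further cases it may hold less often.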